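`c1([c:3](-[c:2]2[c:4]3ccccc3n([cH:6]2)C)[c:5]([nH:7]c([nH]1)=S)-[c:9]1[c:11]2c(ccc[cH:8]2)n(C)[cH:10]1)=O`

We begin with the groups flanking the moving bond, C5-C9, in this drawing: `c1([c:3](-[c:2]2[c:4]3ccccc3n([cH:6]2)C)[c:5]([nH:7]c([nH]1)=S)-[c:9]1[c:11]2c(ccc[cH:8]2)n(C)[cH:10]1)=O`. That bond joins a six-membered ring holding a carbonyl and a thiocarbonyl to the third position of an indole. Structures and energies were computed with OrbMol v2, which is a neural network potential. Of the four atoms beside the axis, C3 bears an aryl ring, N7 bears a hydrogen, C11 belongs to a fused ring and C10 bears a hydrogen. The motion is the passage of two linked aromatic rings through a common plane. In the flat form C3 lines up with C10, and N7 with C11. A second flat form, C3 beside C11, was left out.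

The forecaster saw two contacts developing together in the flat form, with H7 pressed against H8 and H10 driven into the indole on C3. The five-membered ring splayed its substituents outward, which the forecaster took to ease both contacts compared with a naphthalene-type system, and the small, slightly positive hydrogen on N7 seemed to cost less against H8 than a carbon substituent would have. The indole on C3 was pictured standing almost perpendicular to the central ring, showing its face to H10 and free to bend away and twist further on the way to the transition state. The ring bonds and the exocyclic angles at C5 and C9 were expected to splay and pucker, leaving the crossing somewhat distorted, with lost conjugation only slightly repaid at planarity. On those grounds the forecaster settled on a moderate barrier, and judged that the crowded neighbours, including face-to-face contact between the two adjacent indoles, held the ring planes well apart at the start.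

Gas-phase electronic energy is meant, counted from the starting minimum, where nothing else is named. The molecule makes a climb of 4.9 kcal/mol in electronic energy to the saddle point. One starting conformer stands behind the barrier. The guess of 13.0 kcal/mol for the barrier in electronic energy was 8.1 kcal/mol too high. The potential imitates ωB97M-V in def2-TZVPD. We also write down a return barrier of 2.6 kcal/mol in electronic energy and a free energy barrier of 5.3 kcal/mol at 298 K (low modes after Grimme). The step ends 2.3 kcal/mol above its start in electronic energy. The free energy of the step at 298 K comes to 1.9 kcal/mol. In the first minimum the twist of one ring against the other is about 40°, at the transition state 2°, in the second minimum about 35°. For the twist at the start the forecast stood at 58°, about 18° too wide. The torsion C3-C5-C9-C11 is 177° in the transition structure. Where C3 passes C10, C4···H10 closes to 2.39 Å at the transition state, and where N7 passes C11, H7···H8 closes to 1.69 Å in the transition structure. In the first minimum the angle C3-C5-C9 is 125°, at the saddle point 128°, in the second minimum 126°. C5-C9 stays at 1.46 Å throughout. A turn about C3-C2 comes with the motion.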